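`O=[N+]([O-])/[CH:1]=[CH:3]/[CH:8]=[CH2:7].CNC(=O)[CH:4]=[CH2:5]`

Notes on one swap, for later. What stays the same in both reactions: the diene `C=C/C=C/[N+](=O)[O-]`, labelled `O=[N+]([O-])/[CH:1]=[CH:3]/[CH:8]=[CH2:7]`, with the nitro group on C1 and a methylene end at C7. The partner in both is an alkene whose C4 bears the group and whose other end, C5, is a methylene carbon. Two bonds form, C7-C4 and C1-C5, and a six-membered ring closes. C8-C3 rises to a double bond. C7-C8 drops to a single bond, and so do C3-C1 and C4-C5.

What changes is one group on C4: methylcarbamoyl in `[CH2:5]=[CH:4]C(=O)NC`, formyl in `[CH2:5]=[CH:4]C=O`. Nothing else differs. C4 is itself an atom that gains a bond: the group stands directly on a reacting carbon, at one end of C7-C4. C5, the other alkene carbon, carries no such group and gains its bond in C1-C5.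

What does the swap do to the barrier? How far have C7-C4 and C1-C5 come in each transition state, and what charge sits on the carbons at their ends? How evenly do the two bonds change? And where does each step end?

Start with the barrier. What follows is electronic energy at ωB97M-V/def2-TZVP on geometries from B3LYP-D3(BJ)/def2-SVP in the gas phase wherever nothing else is named, with each barrier counted from the separated molecules. For the swap itself, going from the formyl member to the methylcarbamoyl member lowers the barrier in electronic energy above the separated molecules at ωB97M-V/def2-TZVP//B3LYP-D3(BJ)/def2-SVP in the gas phase by 1.6 kcal/mol, from 17.9 kcal/mol to 16.3 kcal/mol.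

Now each transition state. The methylcarbamoyl member has an exo, s-cis arrangement with the reacting atoms in a ring of six atoms, and the formyl member has an exo, s-cis arrangement with a ring of six atoms as well. For the numbers on progress and charge, by bond order is meant the Wiberg bond order in the IAO basis, by charge the IAO charge, at B3LYP-D3(BJ)/def2-SVP. Where on the path do the two saddle points stand? The transition state is early in both members.

The changed group sits on C4, and the bond to look at now is C7-C4, with C1-C5 beside it. For these two bonds and the four carbons at their ends, the two members are about the same in the mean share of their change in bond order that the two forming bonds have made, the charge on C7, the charge on C1, the charge on C4 and the charge on C5, all at the transition state.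

Back to the evenness of the change in C7-C4 and C1-C5: the synchronicity at the transition state of the formyl member, 0.80, is smaller than that at the transition state of the methylcarbamoyl member, 0.91.

Then the end of the step. The methylcarbamoyl member closes to `CNC(=O)[C@@H:4]1[CH2:7][CH:8]=[CH:3][C@@H:1]([N+](=O)[O-])[CH2:5]1`, the formyl member to `O=C[C@H:4]1[CH2:7][CH:8]=[CH:3][C@H:1]([N+](=O)[O-])[CH2:5]1`, each with the nitro group on C1, the varied group on C4 and the new double bond at C8-C3. For the energy of the whole step, the reaction energy in electronic energy between the separate, relaxed molecules of the two sides at ωB97M-V/def2-TZVP//B3LYP-D3(BJ)/def2-SVP in the gas phase for the methylcarbamoyl member, -49.9 kcal/mol, is lower than that for the formyl member, -46.8 kcal/mol.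

One last look at the two barriers: the barrier in electronic energy above the separated molecules at B3LYP-D3(BJ)/def2-SVP in the gas phase for the formyl member, 11.0 kcal/mol, is higher than that for the methylcarbamoyl member, 9.8 kcal/mol.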